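What could the forecaster see, and what was hidden from it? It saw the two drawn structures, the list of bonds that change, and the question asked. It saw no energy, no distance and no bond order. The reactant is `C[N:9](C)[CH:5]1C[CH:3]=[N:2][O:7]1`, a five-membered ring in which O7 links N2 and C5, and the dimethylamino nitrogen N9 hangs on C5. The product is `C[N:9](C)[C@H:3]1C[CH-:5][O+:7]=[N:2]1`, where the same nitrogen stands on C3. With labels the step is written `C[N:9](C)[CH:5]1C[CH:3]=[N:2][O:7]1>>C[N:9](C)[C@H:3]1C[CH-:5][O+:7]=[N:2]1`. Two bonds are redrawn: C5-N9 breaks and N9-C3 forms. As drawn, the product carries a formal negative charge on C5 and a formal positive charge on O7. The reacting atoms close a ring of four atoms at the transition state.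

What has to be known to guess a barrier from that alone? The forecaster reasoned that the product would be a charge-separated species, and mistakenly held that neither charge is spread out, though the negative charge is in fact shared by resonance between C5 and N2. It concluded that the reaction should cost a great deal of energy. The forecaster thought that the lone pair on N9 could attack C3, but it judged the carbanion left at C5 to be a very poor leaving group. It also argued that N9 would have to bridge two ring carbons that stand apart from each other, and it expected both partial bonds to be stretched. From an energy-costly, charge-separating and awkward migration the forecaster inferred that the barrier should be very large. It expected the transition state to look like the product, with the new bond to C3 advanced and the old bond to C5 largely gone.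

Where do the two bonds stand at the saddle point? The starting value to hold against is C5-N9 measuring 1.45 Å at the reactant end of the path, and the end value for the new bond is N9-C3 measuring 1.47 Å at the product end of the path. Between these ends the calculation gives N9-C3 at 1.68 Å and C5-N9 at 2.05 Å at the transition state. A distance alone leaves open how much bonding remains, and for that a definition is needed: bond orders are Wiberg bond orders in the IAO basis and charges are IAO charges, at B3LYP-D3(BJ)/def2-SVP. On that scale the calculation gives an N9-C3 bond order of 0.69 at the transition state and a C5-N9 bond order of 0.43. Counted as progress, N9-C3 has covered 72% of the way to its product bond order, and C5-N9 has covered 58% of the way to its product bond order. As for the pair, on average the two forming and breaking bonds stand at 65% of their change in bond order. What of the ring bonds that the drawing leaves alone or shifts? The calculation finds a C5-O7 bond order of 1.37 and a C3-N2 bond order of 1.28.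

Does the charge pile up on C5 on the way? The calculation puts 0.18 e on C5 at the reactant end of the path and 0.20 e on C5 at the transition state. For the migrating nitrogen it puts -0.25 e on N9 at the reactant end of the path and -0.19 e on N9 at the transition state.

Is there a resting point along the way? According to the calculation, the path runs in one stage.

Now the energies, and a convention comes with them: barriers are counted from the minimum at the reactant end of the path; unless something else is named they are given in electronic energy, in the gas phase, at ωB97M-V/def2-TZVP//B3LYP-D3(BJ)/def2-SVP. How high is the saddle point, and how much does the answer depend on the functional? By the calculation, the same saddle point gives a barrier in electronic energy above the minimum at the reactant end of the path in the gas phase of 68.6 kcal/mol at B3LYP-D3(BJ)/def2-SVP, 73.1 kcal/mol at M06-2X/def2-TZVP and 70.9 kcal/mol at ωB97M-V/def2-TZVP. What lies at the other end? The calculation gives a reaction energy of 51.3 kcal/mol in electronic energy between the minima at the two ends of the path at ωB97M-V/def2-TZVP//B3LYP-D3(BJ)/def2-SVP in the gas phase.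

That leaves the four items, one by one. On the forming bond: the blind forecast of 1.85 Å for N9-C3 at the transition state came out 0.17 Å too long. On the breaking bond: the forecast of 2.15 Å for C5-N9 came out 0.10 Å too long, which counts as a hit. On the place of the transition state along the path: the blind forecast that the transition state would be late holds: the transition state is late. On the barrier: the blind forecast of 56.0 kcal/mol for the barrier in electronic energy above the minimum at the reactant end of the path at ωB97M-V/def2-TZVP//B3LYP-D3(BJ)/def2-SVP in the gas phase came out 14.9 kcal/mol too low.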